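What sits on the reacting atoms, read off the drawing: `Fc1cc(F)cc([C@@H:6]2[CH:9]=[CH:3][CH2:1][CH:11]=[CH:5]2)c1>>Fc1cc(F)cc(-[c:6]2[cH:9][cH:3][cH:1][cH:11][cH:5]2)c1.[H][H]`. The step drawn here, read from left to right, is a loss of dihydrogen from a cyclohexa-1,4-diene to an arene.

C6 is a saturated ring carbon. Besides its ring bonds to C9 and C5, it bears H6 and a difluorophenyl group, a benzene ring with a fluorine at both meta positions. Neither fluorine has a label, and no atom of that group stands in a bond that changes. C1 is the other saturated ring carbon. It has ring bonds to C3 and C11 and bears H1 and one further hydrogen without a label, which stays on C1. C9 and C3 share one double bond, C11 and C5 the other, and each of these four carbons bears one hydrogen. The six-membered ring of the reactant runs C6, C9, C3, C1, C11, C5, with C1 and C6 opposite each other and two ring atoms between them on either side. Every species is neutral as drawn.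

Two bonds break: H6-C6 and C1-H1. One bond forms: H6-H1, which is the whole of the second product, a dihydrogen molecule joined to neither ring. The other changes are bond orders inside the six-membered ring. C6-C9, C6-C5, C3-C1 and C1-C11, each single as drawn in the reactant, gain double-bond character. C9-C3 and C11-C5, double as drawn, become ring bonds of the same drawn kind as those four. New in the organic product is a second benzene ring, with C6 bearing the difluorophenyl group and no hydrogen, and C1 bearing its one unnamed hydrogen.

Both barriers are electronic energies in the gas phase, counted from the reactant at its lowest located minimum, on geometries from B3LYP-D3(BJ)/def2-SVP. 45.4 kcal/mol at B3LYP-D3(BJ)/def2-SVP, 48.8 kcal/mol at ωB97M-V/def2-TZVP: this step's barrier moves by +3.4 kcal/mol between the two. In its class, 73 steps computed alike, the same change comes to +3.6 kcal/mol in the median and to between +3.2 kcal/mol and +4.0 kcal/mol in eight of ten: this step lies inside that span. Add the class's median to a barrier at B3LYP-D3(BJ)/def2-SVP: in eight of ten or more of these steps the sum lay within 0.4 kcal/mol of the barrier at ωB97M-V/def2-TZVP; on a next step of the class allow for as much. For this step too the sum came within the allowance: 49.0 kcal/mol, 0.2 kcal/mol from its barrier at ωB97M-V/def2-TZVP.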